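`O=[S:1]1(=O)[CH2:6][CH:2]=[CH:7][CH:10]=[C:3](c2ccc(Br)cc2)[CH2:5]1`

The bonds at issue are C6-S1 and C5-S1, and their atoms stand labelled in the reaction `O=[S:1]1(=O)[CH2:6][CH:2]=[CH:7][CH:10]=[C:3](c2ccc(Br)cc2)[CH2:5]1>>O=[S:1]=O.Brc1ccc([C:3](/[CH:10]=[CH:7]\[CH:2]=[CH2:6])=[CH2:5])cc1`. As drawn, from left to right, this step is a cheletropic loss of sulfur dioxide from a 2,7-dihydrothiepine 1,1-dioxide to a hexa-1,3,5-triene whose middle double bond is cis along the chain. The reactant is a seven-membered ring of S1, C6, C2, C7, C10, C3 and C5. S1 bears two doubly bonded oxygens beside its two ring carbons. C6 and C5 are methylene carbons, and each is held to S1 by one of the two bonds at issue. C6 is bonded to C2, which bears one hydrogen; C5 is bonded to C3, which bears a phenyl ring with bromine para to C3. The ring holds two double bonds, C2-C7 and C10-C3, joined through the single bond C7-C10. Two bonds break, and no bond forms between atoms that stand apart in the reactant. One product is sulfur dioxide, made up of S1 and its two oxygens. The other is an open chain of six carbons in the sequence C6, C2, C7, C10, C3, C5, with C6 and C5 as its ends. In that chain C6-C2 rises to a double bond, C7-C10 rises to a double bond and C3-C5 rises to a double bond. C2-C7 drops to a single bond, and C10-C3 drops to a single bond. The barriers told here are electronic energies, all at B3LYP-D3(BJ)/def2-SVP; a solvent model enters by single points alone, on the geometries optimised in the gas phase; each barrier stands above the reactant at its lowest located minimum. For this step a barrier of 21.2 kcal/mol in the gas phase stands beside one of 21.6 kcal/mol in a conductor-like polarizable continuum model of toluene, and the shift is +0.4 kcal/mol. Across the 137 steps counted in this class, the median of the shifts is +0.6 kcal/mol, and +0.1 kcal/mol to +0.8 kcal/mol is the span of eight in ten; this step, itself counted, lies within that span. Should a further step of the class come up, the estimate of the barrier in the conductor-like model of toluene is the value in the gas phase plus 0.6 kcal/mol, plus or minus 0.5 kcal/mol, the farthest that the span runs from its median; the margin takes up the spread of the shift: how near a continuum model comes to a real solvent is another matter; at 0.5 kcal/mol the margin is over half of the median's 0.6 kcal/mol: the rule says which way the barrier shifts rather than how far. This step's barrier by the rule is 21.2 kcal/mol plus 0.6 kcal/mol, which is 21.8 kcal/mol; the calculation in the conductor-like model of toluene gives 21.6 kcal/mol, so that 0.2 kcal/mol lies between the two, inside the margin; without the 0.6 kcal/mol of the rule the gap is 0.4 kcal/mol. On the same geometries the more reliable ωB97M-V/def2-TZVP gives this step a gas-phase barrier of 38.1 kcal/mol.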